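On seeing `C(N/C(=N\[H])NCCS)CCNC(c1ccc(cc1)-[c:10]1[n:9][n:11][c:2]([n:6][n:3]1)C)=O.[C@H]12C[C@H]([CH:5]=[CH:8]1)CC2>>[N:11]1=[N:9][C@:10]2(c3ccc(cc3)C(=O)NCCCN/C(NCCS)=N\[H])[N:3]=[N:6][C@:2]1([C@@H:8]1[C@@H]3C[C@@H](CC3)[C@H:5]21)C`, the forecaster thought of the ring carbons C10 and C2 as the two ends of a diene and of C5-C8 as the partner adding to them. The forecaster had the drawings, the changing bonds, the method and the questions, but no number.

Read left to right, the step is a cycloaddition of an alkene to a tetrazine, as far as the bicycle that still holds nitrogen.

What can be read off the drawing? The six-membered ring runs C10, N9, N11, C2, N6, N3, with the aryl ring on C10 and the methyl group on C2. In the product C10 is bonded to C5 and C2 to C8. There C5-C8 is a single bond, and N11-N9 and N3-N6 are double bonds.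

What has to be weighed before a barrier can be named? The forecaster reasoned that the ring offered a low-lying empty orbital and that the norbornene double bond was pyramidalised. The methyl group was thought to lower the electrophilicity of the ring slightly. Substituents on both ring carbons should add some cost. The forecaster judged that the aryl amide would help a little. The forecaster reasoned that electronic energy from separated molecules carried no thermal or entropic penalty, and that attractive contact between the partners should count in favour. The forecaster concluded with one figure for the barrier.

What would that imply for the forming bonds? The forecaster reasoned that such a barrier meant an early transition state with both forming bonds long. The alkene was thought to be nearly symmetric, so any difference should come from the tetrazine. The forecaster argued that attack at C2 would meet less hindrance because its methyl group was small. The forecaster reasoned that this attack would push electron density and spin towards C10, where the aryl ring could delocalise it. The aryl group should also stay conjugated with the ring and keep C10 nearer to planar. The forecaster concluded that C2-C8 would be the shorter of the two, with mild asynchrony.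

So what is the barrier?

Both energies and geometries were obtained with a neural network potential, OrbMol v2. The potential was built to copy ωB97M-V with def2-TZVPD. A small network trained on similar steps at the potential's target DFT level corrected both geometries and energies. Barriers are counted from the isolated molecules, as gas-phase electronic energy.

The calculation finds a 7.8 kcal/mol barrier for this step. The blind guess of 8.0 kcal/mol for the barrier lies 0.2 kcal/mol over the calculated value. A single initial conformer stands behind the barrier.

And what separates the two sides? Here the answer is a reaction energy that comes to -28.8 kcal/mol, between the isolated, relaxed molecules of the two sides.

What does the saddle point itself look like, bond by bond? GFN2-xTB supplied both the charges and the Wiberg bond orders. The two new bonds show a C10-C5 bond order of 0.27 in the transition state and a C2-C8 bond order of 0.30. The alkene bond of the norbornene shows a C5-C8 bond order of 1.52. The ring bonds at C10 show an N9-C10 bond order of 1.25 and a C10-N3 bond order of 1.22. Those at C2 show a C2-N11 bond order of 1.25 and a C2-N6 bond order of 1.22. Between the nitrogens stand an N11-N9 bond order of 1.51 and an N3-N6 bond order of 1.55.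

Bond orders are one measure; what of the distances? The product has C10-C5 at 1.56 Å at the product end of the path and C2-C8 at 1.55 Å at the product end of the path.

Which distance does the saddle point hold for the aryl-bearing carbon? The computed structure shows C10-C5 at 2.20 Å in the transition structure. The guess of 2.30 Å for C10-C5 is 0.10 Å longer than the calculated value.

And the carbon with the methyl group? C10-C5 at the saddle point, 2.20 Å, is longer than C2-C8, 2.15 Å. The blind guess of 2.20 Å for C2-C8 at the transition state is 0.05 Å longer than the calculated value.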